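Start with what hangs on the chain in `O=[C:5]=[CH:3]/[CH:8]=[C:6](/Oc1ccccc1)[CH:4]=[CH2:9]>>O=[C:5]1[CH2:9][CH:4]=[C:6](Oc2ccccc2)[CH:8]=[CH:3]1`. Six carbons make up the open chain of the reactant, and they run C5, C3, C8, C6, C4, C9. C5 is the ketene carbon: it carries the oxygen, it has no hydrogen, and it is double-bonded to C3. C9, at the other end, is a terminal methylene carbon with two hydrogens, double-bonded to C4. Next to C5 stands C3 and next to C9 stands C4, and each of these two carries one hydrogen. C8 carries one hydrogen as well. The one group on the chain besides the ketene oxygen is a phenoxy group, joined through its own oxygen to C6, in the interior of the chain. Nothing in the drawn structures carries a formal charge.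

The step drawn here, read from left to right, is a six-electron ring closure of a dienylketene to a cyclohexa-2,4-dienone.

Follow the atoms through. The two ends of the chain meet: C5-C9 forms, and that is the one new bond of the step. No bond breaks, and no hydrogen moves from one carbon to another. The rest is a shift of double bonds along the chain. C5-C3 drops to a single bond. C8-C6 drops to a single bond. C4-C9 drops to a single bond. C3-C8 rises to a double bond. C6-C4 rises to a double bond. Count them on the drawing: the chain has three carbon-carbon double bonds on the left, and two remain on the right, with the new carbon-carbon single bond making up the difference.

The carbon-oxygen double bond on C5 is drawn on both sides, and the ketene carbon becomes a ring ketone carbon. The product `O=[C:5]1[CH:3]=[CH:8][C:6](Oc2ccccc2)=[CH:4][CH2:9]1` has a six-membered ring, made of C5, C9, C4, C6, C8 and C3. In that ring C5 sits between the methylene carbon C9 and the alkene carbon C3. C9 still carries its two hydrogens. C6 keeps the phenoxy group, and its double-bond partner is now C4, where in the reactant it was C8. The hydrogens on C3, C8 and C4 stay where they are, and the phenyl ring is drawn the same on both sides. Along the chain of the reactant, C6 lies two bonds from C9 and three bonds from C5.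

A bond's progress is the share made of its change in Wiberg bond order from end to end of the path; the energies, electronic, in the gas phase, at B3LYP-D3(BJ)/def2-SVP, count from the minimum at the reactant end of the path. 8.0 kcal/mol up to the saddle point, -29.2 kcal/mol from end to end of the path. At the saddle point C5-C9 measures 2.20 Å (bond order 0.29). At the saddle point the forming bond has come 29% of its way; its class, 94 steps computed alike, has a median of 28%, with eight of ten from 25% to 29%: this step lies at the upper edge of that span. These steps split at their median reaction energy, -28.2 kcal/mol: the more downhill half has its saddle points at a median of 27%, the other half at 28%: in this class the two halves do not part clearly; this step is of the more downhill half. Over 87 classes computed alike the classes' saddle points lie at a median of 27% in the most downhill third of the classes, by their median reaction energies (-107.9 kcal/mol to -31.5 kcal/mol), of 39% in the middle third and of 51% in the third at the uphill end (-9.5 kcal/mol to +39.7 kcal/mol); this step's class, at -28.2 kcal/mol, stands in the middle third; for related steps textbooks know this direction, the more downhill the earlier the saddle point, as the Hammond postulate.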